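`C[C:3](/[CH:9]=[C:1](/C(F)F)[CH:6]=[CH2:8])=[C:4]=O`

Take this open chain, with a methyl group on C3 and a difluoromethyl group on C1: `C[C:3](/[CH:9]=[C:1](/C(F)F)[CH:6]=[CH2:8])=[C:4]=O>>C[C:3]1=[CH:9][C:1](C(F)F)=[CH:6][CH2:8][C:4]1=O`. As drawn, from left to right, this step is a six-electron ring closure of a dienylketene to a cyclohexa-2,4-dienone. What is the molecule on the left? It has a ketene at one end: C4 carries the oxygen by a double bond and is also doubly bonded to C3. From C3 a single bond runs to C9, a carbon with one hydrogen, and C9 is doubly bonded to C1. A single bond joins C1 to C6, and C6 is doubly bonded to C8, the methylene end of the chain. And the molecule on the right? It is a six-membered ring ketone, whose ring atoms run C3, C9, C1, C6, C8, C4. Which bond is new? C4-C8 forms, joining the central ketene carbon to the methylene end. What happens to the bonds along the chain? C4-C3 drops to a single bond, as do C9-C1 and C6-C8. C3-C9 rises to a double bond, and so does C1-C6. In the ring, the carbonyl carbon C4 has C3 and C8 as neighbours, and the methyl-bearing C3 stands right next to it. The geometries come from B3LYP-D3(BJ)/def2-SVP and stay the same at both levels; all energies are electronic energies in the gas phase; reaction energies are differences between the reactant and the product, each at its lowest located minimum. From B3LYP-D3(BJ)/def2-SVP to B3LYP-D3(BJ)/def2-TZVP this step's reaction energy goes from -30.5 kcal/mol to -28.6 kcal/mol; that is a shift of +1.9 kcal/mol. Among the 127 steps counted for this class, the shift has a median of +3.3 kcal/mol, eight of ten from +2.5 kcal/mol to +4.2 kcal/mol; this step, one of those counted, lies under that span. Given a further step of the class, add 3.3 kcal/mol to its reaction energy at B3LYP-D3(BJ)/def2-SVP to estimate the one at B3LYP-D3(BJ)/def2-TZVP, allowing 0.9 kcal/mol, that span's farthest reach from its median; that margin is on the change of level alone. This step by the rule: -30.5 kcal/mol plus 3.3 kcal/mol comes to -27.2 kcal/mol, where B3LYP-D3(BJ)/def2-TZVP gives -28.6 kcal/mol, 1.4 kcal/mol away, outside the margin.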